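Which bonds have to be made and which have to be broken between the named atoms of `C[C:6](C)=[N+:5](C1CCCC1)[BH3-:7]>>C[CH:6](C)[N:5](C1CCCC1)[BH2:7]`? As drawn, from left to right, this step is a hydride shift from boron to carbon in the Lewis adduct of a borane and an imine. The step starts from the Lewis adduct of the borane and the imine, and the B-N bond stays; the saddle point and the path are computed here for that adduct alone, in the gas phase. Start with the reactant, `C[C:6](C)=[N+:5](C1CCCC1)[BH3-:7]`. What does N5 carry? Three neighbours: C6 through a double bond, B7 through a single bond, and a cyclopentyl ring through one of its ring carbons. The drawing gives N5 a formal positive charge and B7 a formal negative charge. C6 bears two methyl groups and has no hydrogen of its own. B7 bears three hydrogens, and the label H7 marks the one that travels. Where does H7 go? To C6, the carbon at the far end of the double bond; N5 stands between B7 and C6. H7-C6 forms, B7-H7 breaks, and C6-N5 drops to a single bond. What is new in the product, `C[CH:6](C)[N:5](C1CCCC1)[BH2:7]`? C6 now bears the former H7, and with its two methyl groups it is an isopropyl group on N5; B7 bears two hydrogens, and N5 and B7 are both neutral as drawn. Barriers from the reactant at its lowest located minimum, in electronic energy, in the gas phase, on geometries optimised at B3LYP-D3(BJ)/def2-SVP. At B3LYP/def2-SVP this step's barrier is 27.2 kcal/mol, at B3LYP-D3(BJ)/def2-SVP 26.9 kcal/mol: a move by -0.3 kcal/mol. In its class the 108 steps computed alike have a median move of 0.0 kcal/mol; the middle eight tenths reach from -0.5 kcal/mol to +0.6 kcal/mol: this step lies inside that span. At 0.0 kcal/mol the class's median move adds little, so the allowance matters most; the B3LYP-D3(BJ)/def2-SVP barrier of a next step computed alike is estimated from its B3LYP/def2-SVP barrier by adding the class's median, and 0.6 kcal/mol is the allowance: eight of ten or more of the counted steps lay inside. If nothing is added, this step's barrier at B3LYP/def2-SVP is 0.3 kcal/mol off the one at B3LYP-D3(BJ)/def2-SVP; once the median is added the distance is 0.3 kcal/mol (the sum: 27.2 kcal/mol): within the allowance. The 108 steps counted include this step.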